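In `C/[N:5]=[N+:1](\C)[N-:7]C(=O)C(F)(F)F.C[Se][CH:6]=[CH2:4]>>C[Se][C@H:6]1[N:5](C)[N:1](C)[N:7](C(=O)C(F)(F)F)[CH2:4]1` methyl groups sit on N5 and on N1, a trifluoroacetyl group sits on N7, a methylseleno group sits on C6, and C4 is a methylene end. As drawn, from left to right, this step is a 1,3-dipolar cycloaddition of an azimine to an alkene. The azimine `C/[N:5]=[N+:1](\C)[N-:7]C(=O)C(F)(F)F` is an open chain of three nitrogen atoms, N5, N1 and N7. N5 is joined to N1 by a double bond, N1 carries the formal positive charge, and N7 carries the formal negative charge. The carbonyl carbon of the trifluoroacetyl group is attached directly to N7, and its other neighbour is a carbon bearing three fluorine atoms. The alkene `C[Se][CH:6]=[CH2:4]` is methyl vinyl selenide: C6 and C4 are joined by a double bond, C6 bears one hydrogen and the selenium atom, the selenium atom bears a methyl group, and C4 bears two hydrogens. N5 and N7, the two ends of the nitrogen chain, are the atoms that meet the alkene. N5 bonds to C6, the carbon that bears selenium, and N7 bonds to C4, the methylene end. Two bonds form in this step: N5-C6 and N7-C4. In the same step N5-N1 drops to a single bond and C6-C4 drops to a single bond. The product `C[Se][C@@H:6]1[CH2:4][N:7](C(=O)C(F)(F)F)[N:1](C)[N:5]1C` holds a new five-membered ring of three nitrogen atoms and two carbon atoms; N1 and N7 no longer carry formal charges, and C6, bearing hydrogen, selenium, N5 and C4, is a stereocentre. Barriers from the separated molecules, in electronic energy, in the gas phase, on geometries optimised at B3LYP-D3(BJ)/def2-SVP. This step's numbers are for its endo transition state. Between B3LYP-D3(BJ)/def2-SVP and B3LYP-D3(BJ)/def2-TZVP this step's barrier moves by +7.4 kcal/mol: from 4.6 kcal/mol to 12.0 kcal/mol. Of its class 162 steps are computed alike: for them that move has a median of +6.4 kcal/mol, and eight of ten lie between +4.5 kcal/mol and +7.8 kcal/mol: this step lies inside that span. Add the class's median to a barrier at B3LYP-D3(BJ)/def2-SVP: in eight of ten or more of these steps the sum lay within 1.9 kcal/mol of the barrier at B3LYP-D3(BJ)/def2-TZVP; on a next step of the class allow for as much. For this step too the sum came within the allowance: 11.0 kcal/mol, 1.0 kcal/mol from its barrier at B3LYP-D3(BJ)/def2-TZVP; taken as it is, the barrier at B3LYP-D3(BJ)/def2-SVP misses that at B3LYP-D3(BJ)/def2-TZVP by 7.4 kcal/mol; this step is one of the 162 steps counted.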